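Look at this step with me: `c12c(NC(=O)O[C@@]2(C#CC2(CC2)[OH:9])C(F)(F)F)ccc(c1)Cl.N(c1cc[n+:4](cc1)[C:7](C)=O)(C)C.C(C)([O-:1])=O>>C(F)(F)([C@@]1(OC(=O)Nc2ccc(Cl)cc12)C#CC1(CC1)[O:9][C:7](C)=O)F.C([OH:1])(C)=O.CN(c1cc[n:4]cc1)C`. The forecaster pictured the acetate tightly bound to the cationic acyl pyridinium in the gas phase and close to the hydroxyl group. The forecaster was shown the structures, the bonds that change, the method and the questions, and no number. The drawing shows an acyl transfer from an acyl pyridinium ion to an alcohol, with a carboxylate taking the proton. In the reactants C7 is bonded to N4 and O9 carries H9; in the products C7 is bonded to O9 and the former H9 is bonded to O1. The hydroxyl group of the substrate stands on a cyclopropane carbon that also bears the alkyne.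

What should you make of that tight pair? The forecaster reasoned that its stabilisation would be partly lost as charge would be neutralised. The forecaster judged the electrophile very strong and the base well placed. O9 was thought to be moderately hindered. The forecaster reasoned that the cyclopropane ring would tie back its two methylene arms and that the slim alkyne would make approach to C7 easier than for a typical tertiary alcohol. The dimethylamino group should raise the cost of attack somewhat by stabilising the pyridinium, and the pyridine should remain a good leaving group. The forecaster concluded with one figure for the barrier above the ion pair.

And the proton? The forecaster expected H9 to be in flight at the transition state. The forecaster argued that the alkynyl group and the ring would make the hydroxyl group somewhat more acidic. O9 should gain positive character as it bonds to C7, and its acidity should rise sharply. The forecaster thought acetate a strong base in the gas phase. The transfer was expected to be advanced, with H9 slightly nearer O1 than O9.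

Now to the calculation. Both geometries and energies were computed with OrbMol v2, which is a neural network potential. The potential stands in for ωB97M-V with def2-TZVPD. The electronic energies were corrected by a small network trained on related steps at the potential's target DFT level. The scale is gas-phase electronic energy, from the starting minimum; in that minimum the molecules form a single complex.

How high is the climb? The calculation gives a barrier of 7.4 kcal/mol. The blind guess of 12.0 kcal/mol for the barrier lies 4.6 kcal/mol over the calculated value. Across the whole step you get a reaction energy that comes to -6.5 kcal/mol between the path's two minima, with the products together as one complex. One arrangement and conformer of the partners was followed, and a lower one may exist.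

Next, the bonds. The bond orders are Wiberg values, by GFN2-xTB. At C7 the saddle point shows O9-C7 measuring 2.28 Å at the saddle and a C7-N4 distance of 1.49 Å at the saddle. Beside them stand an O9-C7 distance of 1.39 Å at the product end of the path and a C7-N4 distance of 1.46 Å at the path's reactant end. For those two bonds you read a bond order of 0.15 for O9-C7 in the transition state and a bond order of 0.89 for C7-N4.

What about H9? Around it you find a bond order of 0.21 for O9-H9 and a bond order of 0.63 for H9-O1. The bond that gives up the proton has O9-H9 measuring 1.02 Å at the reactant end of the path and an O9-H9 distance of 1.43 Å at the saddle. The guess of 1.27 Å for O9-H9 is 0.16 Å shorter than the calculated value. On the acetate side you read an H9-O1 distance of 0.98 Å in the path's last minimum and an H9-O1 distance of 1.07 Å in the transition structure. The forecast of 1.15 Å for H9-O1 is 0.08 Å longer than the calculated value. The electronic energies contain no zero-point energy, and a hydrogen moves in this step. At the end of this path the pyridine has left the carbon; a shallow tetrahedral adduct on the way is not ruled out at the reference level.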